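What is the barrier of the step below, and what does its number depend on?

In `CC[N+:2](=[CH2:8])[O-:1]` the methylene end C8 and O1 both sit on N2, which also bears the ethyl group. As drawn, N2 carries the positive charge and O1 the negative one. In `N#C/[CH:3]=[CH:6]\C#N` the alkene carbons C3 and C6 each bear one cyano group, cis across the drawn double bond. The whole step reads `CC[N+:2](=[CH2:8])[O-:1].N#C/[CH:3]=[CH:6]\C#N>>CC[N:2]1[CH2:8][C@H:3](C#N)[C@H:6](C#N)[O:1]1`.

The step drawn here, read from left to right, is a 1,3-dipolar cycloaddition of a nitrone to an alkene.

C8-C3 and O1-C6 form in the same step, and C8-N2 and C3-C6 each drop to a single bond. The product ring holds five atoms: O1, N2, C8, C3 and C6.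

The forecaster reasoned that C8 was electron-rich, probably a mistake since the electron-rich end of a nitrone is the oxygen, and that the alkene was strongly electron-poor. It expected the main interaction to run from the filled frontier orbital of the nitrone into the empty orbital of the alkene. The two cyano groups should lower that empty orbital, and the barrier should lie below that of an unactivated alkene. The bare carbon C8 should also put nothing in the way of the C8-C3 bond. The forecaster reasoned that turning two pi bonds into two sigma bonds would make the step strongly exothermic. The weak nitrogen-oxygen single bond kept in the product should temper this only slightly. The lost conjugation of the cyano groups should take off a little more.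

A barrier needs a convention before it has a value. The level is ωB97M-V/def2-TZVP//B3LYP-D3(BJ)/def2-SVP in the gas phase, the energies are given in electronic energy and a barrier is counted from the separated molecules, unless something else is named. This step's numbers are for its exo transition state, which lies above the endo one. The calculation finds a 7.5 kcal/mol barrier above the separated molecules, in electronic energy at ωB97M-V/def2-TZVP//B3LYP-D3(BJ)/def2-SVP in the gas phase. On the barrier, the blind forecast of 12.0 kcal/mol for the barrier in electronic energy above the separated molecules at ωB97M-V/def2-TZVP//B3LYP-D3(BJ)/def2-SVP in the gas phase turned out 4.5 kcal/mol too high.

The complex of the two partners is a second starting point. That zero gives a 15.1 kcal/mol barrier above the complex of the two partners, in electronic energy at ωB97M-V/def2-TZVP//B3LYP-D3(BJ)/def2-SVP in the gas phase. The two zeros can also be compared at the level of the geometries. Counted from the complex of the two partners the barrier in electronic energy at B3LYP-D3(BJ)/def2-SVP in the gas phase is 9.0 kcal/mol higher than counted from the separated molecules. The depth of the complex is no sharp number here: in a double-zeta basis close partners borrow each other's basis functions, and that lowers both the complex and the transition state by a few kcal/mol against the separated molecules.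

What does the level of theory change when the structures stay fixed? With the saddle point and the minima on both sides kept as optimised at B3LYP-D3(BJ)/def2-SVP, the barrier in electronic energy above the separated molecules in the gas phase comes to 3.6 kcal/mol at B3LYP-D3(BJ)/def2-SVP, 3.0 kcal/mol at B3LYP-D3(BJ)/6-31G(d), 8.2 kcal/mol at M06-2X/def2-TZVP and 7.5 kcal/mol at ωB97M-V/def2-TZVP. Measured against the level of the geometries, in electronic energy in the gas phase, the change from B3LYP-D3(BJ)/def2-SVP to B3LYP-D3(BJ)/6-31G(d)//B3LYP-D3(BJ)/def2-SVP moves the barrier, counted from the separated molecules, by 0.6 kcal/mol: the two values count as about the same. The other functional brings a clear step: in electronic energy in the gas phase, the change from B3LYP-D3(BJ)/def2-SVP to M06-2X/def2-TZVP//B3LYP-D3(BJ)/def2-SVP raises the barrier, counted from the separated molecules, by 4.6 kcal/mol.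

The solvent models come last. The barrier, counted from the separated molecules, moves by 0.0 kcal/mol on the way from the gas phase into a conductor-like polarizable continuum model of toluene, at B3LYP-D3(BJ)/def2-SVP, in electronic energy: the two values count as about the same. With the second model of that solvent, the barrier, counted from the separated molecules, moves by 0.3 kcal/mol on the way from the gas phase into the SMD (solvation model based on density) continuum model of toluene, at B3LYP-D3(BJ)/def2-SVP, in electronic energy: the two values count as about the same. For the other solvent, the barrier, counted from the separated molecules, moves by 0.1 kcal/mol on the way from the gas phase into a conductor-like polarizable continuum model of acetonitrile, at B3LYP-D3(BJ)/def2-SVP, in electronic energy: the two values count as about the same. Its second model closes the series: the barrier, counted from the separated molecules, falls by 1.1 kcal/mol on the way from the gas phase into the SMD (solvation model based on density) continuum model of acetonitrile, at B3LYP-D3(BJ)/def2-SVP, in electronic energy.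

The step reaches a reaction energy that comes to -21.2 kcal/mol between the minima at the two ends of the path, in electronic energy at ωB97M-V/def2-TZVP//B3LYP-D3(BJ)/def2-SVP in the gas phase. The level of the geometries gives a reaction energy that comes to -13.9 kcal/mol between the minima at the two ends of the path, in electronic energy at B3LYP-D3(BJ)/def2-SVP in the gas phase. The step also has a reaction energy that comes to -30.4 kcal/mol between the separate, relaxed molecules of the two sides, in electronic energy at ωB97M-V/def2-TZVP//B3LYP-D3(BJ)/def2-SVP in the gas phase. The blind forecast of -25.0 kcal/mol for the reaction energy in electronic energy between the separate, relaxed molecules of the two sides at ωB97M-V/def2-TZVP//B3LYP-D3(BJ)/def2-SVP in the gas phase turned out 5.4 kcal/mol too high.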